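What do the drawn structures show? The first member is `O=[N:6][NH:8][CH2:7][CH3:1]`, the second `O=[N:6][N:8](O)[CH2:7][CH3:1]`. In each, the methyl carbon C1 is bonded to the methylene carbon C7, C7 to the nitrogen N8, and N8 to the nitroso nitrogen N6. On the product side stand nitrosomethane, `O=[N:6][CH3:1]`, in both members, and beside it `[NH:8]=[CH2:7]` or `O[N:8]=[CH2:7]`.

Which bonds have to change? C1-N6 forms. C7-C1 breaks. N8-N6 breaks. C7-N8 rises to a double bond. The four reacting atoms make up a ring of four atoms at the transition state.

What is changed, and where does it sit? The group on N8 is a hydrogen in one member and a hydroxy group in the other. N8 is itself a reacting atom: one of its bonds is broken and another becomes a double bond. Nothing at C1, C7 or N6 differs.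

What would one expect from the structures alone? The forecaster reasoned that the lone pair on N8 is partly shared with the nitroso group in the reactant, and that this sharing should strengthen the bond between the two nitrogens. It reasoned that a hydroxy group on N8 would draw electron density away and compete for that lone pair, so the bond should be weaker and easier to stretch. The forecaster argued that an oxygen on N8 would also stabilise the emerging carbon-nitrogen double bond, and that part of this help should be felt at the saddle point. It thought that an internal contact between the hydroxy hydrogen and the nitroso oxygen might hold the reactant down somewhat, but expected this to weigh too lightly to reverse the order. The methyl side was expected to contribute no difference.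

How high are the two barriers? A convention comes before any energy: unless something else is named, an energy here is an electronic energy at B3LYP-D3/TZVP in the gas phase, and a barrier is counted from the reactant as the data set optimised it on its own. The energies are the RGD1 data set's own, at B3LYP-D3/TZVP; the set assigned each saddle point to its reaction with a trained classifier and reports no path followed from any of them at a DFT level; bond orders and charges are ours, at B3LYP-D3(BJ)/def2-SVP on the data set's geometries. On which member stands where: the blind forecast that the hydroxy member would have the lower barrier holds: the barrier in electronic energy at B3LYP-D3/TZVP in the gas phase (above the reactant as the data set optimised it on its own) for the hydroxy member, 72.9 kcal/mol, is lower than that for the hydrogen member, 80.8 kcal/mol. From one member to the other, the barrier in electronic energy at B3LYP-D3/TZVP in the gas phase (above the reactant as the data set optimised it on its own) of the hydroxy member lies 7.9 kcal/mol below that of the hydrogen member. On the size of that gap: the blind forecast of 3.0 kcal/mol for the gap by which the hydroxy member would lie below the other, both barriers taken in electronic energy at B3LYP-D3/TZVP in the gas phase (above the reactant as the data set optimised it on its own), came out 4.9 kcal/mol too small.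

Where does each step come out in energy? The calculation gives this comparison: the reaction energy in electronic energy at B3LYP-D3/TZVP in the gas phase (between the molecules of the two sides, each as the data set optimised it on its own) for the hydrogen member, 33.0 kcal/mol, is higher than that for the hydroxy member, 26.8 kcal/mol.

What do the two saddle points look like? On terms, by bond order is meant the Wiberg bond order in the IAO basis, at B3LYP-D3(BJ)/def2-SVP on the data set's geometries. For the position, the transition state is central in both members. The hydrogen member shows C1-N6 at 2.22 Å and C7-C1 at 2.22 Å and N8-N6 at 2.00 Å at the transition state of the hydrogen member. In it, at the transition state of the hydrogen member, N8-N6 is further along than C1-N6, and C7-C1 is further along than C1-N6 at the transition state of the hydrogen member. The hydroxy member shows C1-N6 at 2.22 Å and C7-C1 at 2.20 Å and N8-N6 at 2.08 Å at the transition state of the hydroxy member. There, at the transition state of the hydroxy member, N8-N6 is further along than C1-N6, and C7-C1 is further along than C1-N6 at the transition state of the hydroxy member.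

What is shared between the members? Set side by side, the two members are about the same in the C1-N6 distance, the C7-C1 distance, the share of its change in bond order that C1-N6 has made, the share of its change in bond order that C7-C1 has made and the share of its change in bond order that N8-N6 has made, all at the transition state.

What differs? The changed group stands on N8. The bond to ask about is N8-N6, and the calculation gives that N8-N6 at the transition state of the hydrogen member, 2.00 Å, is shorter than that bond at the transition state of the hydroxy member, 2.08 Å.

Does the N8-N6 distance at the transition state go along with the barrier in this pair?

In this pair the lower barrier in electronic energy at B3LYP-D3/TZVP in the gas phase goes with the longer N8-N6 distance at the transition state.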